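The forecaster reasoned from `c1cc(ccc1C(N[C@H](C)[C@@H]1C[C@H]2CC[C@]1(C)C2)=O)-[c:5]1[n:11][n:7][c:2](C)[n:8][n:1]1.[C@@H]12[CH:4]=[CH:10][C@@H](C1)CC2>>c1cc(ccc1[C@:5]12[C@@H:4]3[C@H]4CC[C@H](C4)[C@@H:10]3[C@@:2]([N:7]=[N:11]2)([N:8]=[N:1]1)C)C(=O)N[C@@H]([C@H]1[C@@]2(CC[C@H](C1)C2)C)C` that the filled orbital of the alkene should feed the low-lying empty orbital of an electron-poor tetrazine. The forecaster was shown the structures, the bonds that change, the method and what was asked, and no number. In kind, the step is a cycloaddition of an alkene to a tetrazine, as far as the bicycle that still holds nitrogen.

What do the structures show? In the substrate the six-membered ring holds four nitrogens and two carbons. C5 bears the aryl ring with its para amide group, and C2 bears the methyl group. In the norbornene, C4 and C10 are the two carbons of the double bond. Two bonds form, C5-C4 and C2-C10. C4-C10 becomes a single bond, and N7-N11 and N1-N8 rise to double bonds. In the product, C5 and C2 are joined by two bridges of two nitrogens each.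

How high should the barrier be? The forecaster reasoned that the methyl group would be a mild donor and raise the acceptor orbital of the tetrazine slightly. It reasoned that the aryl ring with its para amide group would be mildly activating through conjugation and withdrawal. The forecaster concluded that this should make a moderately reactive tetrazine. It inferred the height of the barrier from that reactivity.

Which of the two new bonds should be the shorter at the saddle point? The forecaster reasoned that an unsymmetrical tetrazine should give a small difference between them. It argued that C5 would have to give up conjugation with the aryl ring as it pyramidalized. It expected C5-C4 to be the longer bond. The forecaster reasoned that C2 should pyramidalize at lower cost. It thought that the aryl group could stabilize charge in the ring during attack at C2. It expected C2-C10 to be the shorter bond.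

The source of structures and energies is a neural network potential, OrbMol v2. The potential mimics ωB97M-V/def2-TZVPD. Energies and geometries both include a correction from a small network taught on like steps at the potential's target DFT level. Barriers count from the separated molecules, as gas-phase electronic energy. What is the balance of the step? The calculation yields an energy of reaction of -29.0 kcal/mol between the isolated, relaxed molecules of both sides. And what is the barrier? The step has an activation barrier of 8.0 kcal/mol. The blind guess of 9.0 kcal/mol for the barrier ended up 1.0 kcal/mol too high. A single initial conformer underlies the barrier.

How far have the bonds changed at the saddle point? Charges and Wiberg bond orders are from GFN2-xTB. The two new bonds show C5-C4 with a bond order of 0.27 at the saddle and C2-C10 with a bond order of 0.30. The alkene bond stands at C4-C10 with a bond order of 1.51. The ring bonds at C5 show N11-C5 with a bond order of 1.21 and C5-N1 with a bond order of 1.25. Those at C2 show C2-N7 with a bond order of 1.22 and C2-N8 with a bond order of 1.25. The two nitrogen-nitrogen bonds show N7-N11 with a bond order of 1.56 and N1-N8 with a bond order of 1.51.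

What are the new bonds like in the product? The computed structure shows a C5-C4 distance of 1.56 Å at the path's product end and C2-C10 measuring 1.55 Å at the product end of the path.

And the distances at the transition state? The aryl-bearing side has C5-C4 at 2.19 Å at the saddle. The guess of 2.27 Å for C5-C4 ended up 0.08 Å too long. The methyl-bearing side has a C2-C10 length of 2.15 Å at the saddle. The guess of 2.18 Å for C2-C10 was 0.03 Å too long.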